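The bonds to be made and broken are read from the labels of the reaction: `N#Cc1cccc([C:1]#[N+:9][O-:6])c1.COC(=O)[C:8]#[C:4]C(F)(F)F>>COC(=O)[c:8]1[c:1](-c2cccc(C#N)c2)[n:9][o:6][c:4]1C(F)(F)F`. The step drawn here, read from left to right, is a 1,3-dipolar cycloaddition of a nitrile oxide to an alkyne. Two bonds form, C1-C8 and O6-C4, and no bond breaks outright. C1-N9, drawn as a triple bond, drops to a double bond, and C8-C4, also drawn as a triple bond, drops to a double bond. The nitrile oxide `N#Cc1cccc([C:1]#[N+:9][O-:6])c1` supplies the three atoms C1, N9 and O6. C1 is triple-bonded to N9, N9 bears a formal positive charge, and O6, bonded to N9 alone, bears a formal negative charge. The other neighbour of C1 is a carbon of a benzene ring, and that ring carries a cyano group in the meta position relative to C1. This cyano group is untouched in the drawn step. The alkyne `COC(=O)[C:8]#[C:4]C(F)(F)F` supplies C8 and C4, the two carbons of its triple bond. C8 bears a methyl ester group, attached through the carbonyl carbon, and C4 bears a trifluoromethyl group. Neither alkyne carbon carries a hydrogen. The pairing of the ends is C1 with C8 and O6 with C4. At the saddle point the reacting atoms C1, N9, O6, C4 and C8 form a ring of five atoms. The product `COC(=O)[c:8]1[c:1](-c2cccc(C#N)c2)[n:9][o:6][c:4]1C(F)(F)F` holds a new five-membered isoxazole ring, with the cyanophenyl group on C1, the ester group on C8 and the trifluoromethyl group on C4, and N9 and O6 are neutral as drawn. The geometries come from B3LYP-D3(BJ)/def2-SVP; the barriers, electronic energies in the gas phase, count from the separated molecules. From B3LYP/def2-SVP to B3LYP-D3(BJ)/def2-SVP this step's barrier goes from 14.8 kcal/mol to 4.3 kcal/mol: by -10.5 kcal/mol. That move has a median of -6.7 kcal/mol in its class (107 steps computed alike) and runs from -8.5 kcal/mol to -5.2 kcal/mol in eight of ten: this step lies under the lower end of that span. In eight of ten or more of these steps the class's median, added to the barrier at B3LYP/def2-SVP, gave the barrier at B3LYP-D3(BJ)/def2-SVP to within 1.8 kcal/mol: on a next step of the class computed alike allow for that much. Tried on this step: 8.1 kcal/mol expected, 4.3 kcal/mol found at B3LYP-D3(BJ)/def2-SVP: off by 3.8 kcal/mol, outside the allowance.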